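Question: which bonds have to be made and broken, named by their atom labels, in the step `FC(F)(F)[C:9]#[N+:2][O-:4].COC(=O)[C:5](F)=[CH2:3]>>COC(=O)[C@:5]1(F)[O:4][N:2]=[C:9](C(F)(F)F)[CH2:3]1`?

The step drawn here, read from left to right, is a 1,3-dipolar cycloaddition of a nitrile oxide to an alkene.

Answer: two bonds have to be made, C9-C3 and O4-C5, and no bond has to be broken outright. C9-N2 drops to a double bond, and C3-C5 drops to a single bond. The left side holds two molecules. `[O-:4][N+:2]#[C:9]C(F)(F)F` is the nitrile oxide: its carbon C9 carries the trifluoromethyl group, N2 bears a formal positive charge and O4 a formal negative charge. `[CH2:3]=[C:5](F)C(=O)OC` is the alkene, a fluorinated acrylate methyl ester: C3 is its methylene end, and C5 carries the fluorine and the ester group. The right side holds one molecule, `COC(=O)[C@@:5]1(F)[CH2:3][C:9](C(F)(F)F)=[N:2][O:4]1`, an isoxazoline whose five-membered ring runs O4, N2, C9, C3, C5 and closes back to O4. The new bond C9-C3 joins the nitrile carbon to the methylene end, and the new bond O4-C5 joins the oxide oxygen to the fluorine-bearing carbon. The formal charges on N2 and O4 are gone on this side. C5 is now a stereocentre, drawn in one configuration.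

Each reaction energy is the difference between the separate, relaxed molecules of the two sides: what the product side has, less what the reactant side has; throughout this class two molecules become one; geometries, harmonic frequencies and energies are all computed at B3LYP-D3(BJ)/def2-SVP in the gas phase; each species counts as an ideal gas at 1 atm, 298.15 K. This step has an electronic reaction energy of -51.6 kcal/mol; in free energy it stands at -34.2 kcal/mol: a correction of +17.4 kcal/mol. By itself the entropy term is +15.2 kcal/mol: of two molecules' translation and rotation only one molecule's is left in the product; zero-point energy and thermal enthalpy make up the other +2.2 kcal/mol of the correction. For the 22,021 computed steps of whatever class in which two molecules become one, the largest with 28 non-hydrogen atoms, the median of the corrections is +18.1 kcal/mol and four in five fall between +16.1 kcal/mol and +19.7 kcal/mol; for a similar step of a class not counted here: add 18.1 kcal/mol to its electronic reaction energy; margin 2.0 kcal/mol. That count is mostly of cycloadditions, though, and a whole class of any kind can lie outside its margin, often at about 15 kcal/mol. Counting this class alone, 1,539 steps give a median correction of +17.3 kcal/mol, four in five between +15.4 kcal/mol and +18.5 kcal/mol; this step's own correction lies inside that range. For a further step of the class: add 17.3 kcal/mol to its electronic reaction energy to obtain the one in free energy; margin 1.9 kcal/mol, that range's farthest reach from its median; neither margin says how accurate a reaction energy is at this level: each measures the spread of the correction. For this step the coarser estimate is -33.5 kcal/mol, the computed value -34.2 kcal/mol: 0.7 kcal/mol away, inside the coarser rule's margin of 2.0 kcal/mol. The class's rule, worked likewise: -51.6 kcal/mol plus 17.3 kcal/mol gives -34.3 kcal/mol, 0.1 kcal/mol from the computed -34.2 kcal/mol, inside the class's margin of 1.9 kcal/mol; here the class's rule comes nearer. B3LYP-D3(BJ)/def2-SVP puts this step's electronic reaction energy too high: on the same geometries ωB97M-V/def2-TZVP gives -60.1 kcal/mol.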